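Let's begin with what you can read off the structures as drawn. Here is the step: `CC(C)C[C:5](=[O:4])[SiH3:2]>>CC(C)C[C:5][O:4][SiH3:2]`. What sits on the reacting atoms? On the left, in `CC(C)C[C:5](=[O:4])[SiH3:2]`, C5 is a carbonyl carbon: it carries O4 through a double bond, Si2 through a single bond, and a carbon chain. That chain is an isobutyl group, attached to C5 through its methylene end, and the methylene carbon is joined to a carbon bearing two methyl groups. Si2 is the silicon of a silyl group: it holds three hydrogens and, apart from those, only C5. O4 has C5 as its sole neighbour. The step drawn here, read from left to right, is a 1,2-shift of silicon from carbon to oxygen in an acylsilane.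

Which bonds have to change to get you from left to right? Compare the neighbours of each reacting atom on the two sides. Si2 has C5 on the left and O4 on the right, so Si2-O4 forms and Si2-C5 breaks. C5-O4 drops to a single bond. Does anything else change? The isobutyl chain stays as drawn, and the three hydrogens stay on Si2, so you have no hydrogen to track. Neither molecule holds a ring, and neither carries a formal charge.

What is new in `CC(C)C[C:5][O:4][SiH3:2]`? O4 now bridges C5 and Si2, and C5 bears only O4 and the chain: two neighbours, no hydrogen, a carbene carbon as drawn.

Counted from the reactant at its lowest located minimum: electronic energies, gas phase, geometries from B3LYP-D3(BJ)/def2-SVP throughout. -0.1 kcal/mol: by so much this step's barrier moves from M06-2X/def2-TZVP, 29.7 kcal/mol, to ωB97M-V/def2-TZVP, 29.6 kcal/mol. Among the 81 steps of its class computed alike the median move is -0.2 kcal/mol; between -0.4 kcal/mol and +0.1 kcal/mol lie eight of ten: this step lies inside that span. A small median move, -0.2 kcal/mol: what counts on a next step of this class computed alike is the allowance, 0.3 kcal/mol around the barrier at M06-2X/def2-TZVP with the median added: it held in eight of ten or more of these steps. This step's own sum, 29.5 kcal/mol, misses its barrier at ωB97M-V/def2-TZVP by 0.1 kcal/mol: within the allowance; with nothing added the two barriers lie 0.1 kcal/mol apart; this step is itself among the 81 steps counted.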